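`C[CH:4]=[O:6].O[C:5]#[CH:3]`

Both reactions start from the same aldehyde, `C[CH:4]=[O:6]`, whose carbonyl carbon C4 carries a methyl group and is doubly bonded to O6. The partner is a terminal alkyne, C3 bearing only hydrogen and C5 bearing the group that is varied: a hydroxy group in `C#CO`, an amino group in `C#CN`. The varied group therefore sits directly on an atom that gains a bond. As drawn in `C[CH:4]=[O:6].O[C:5]#[CH:3]>>C[C@@H:4]1[O:6][C:5](O)=[CH:3]1`, C4-C3 forms and O6-C5 forms, and a four-membered ring with one oxygen atom results.

From the structures, the forecaster pictured C3 attacking the carbonyl carbon while positive character would build up on C5. The forecaster reasoned that the lone pair of the group on C5 should steady this positive character. It reasoned that nitrogen would give up its lone pair more readily than oxygen, so the amino member was expected to have the lower barrier by a clear margin. The methyl group on C4 was expected to make no distinction.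

For what follows, energies are given in electronic energy at ωB97M-V/def2-TZVP//B3LYP-D3(BJ)/def2-SVP in the gas phase, unless something else is named, and a barrier is counted from the complex of the two partners. On the ranking of the two members: the blind forecast that the amino member would have the lower barrier holds: the barrier in electronic energy above the complex of the two partners at ωB97M-V/def2-TZVP//B3LYP-D3(BJ)/def2-SVP in the gas phase for the hydroxy member, 51.0 kcal/mol, is higher than that for the amino member, 38.5 kcal/mol. In the computed pair, the barrier in electronic energy above the complex of the two partners at ωB97M-V/def2-TZVP//B3LYP-D3(BJ)/def2-SVP in the gas phase of the hydroxy member lies 12.5 kcal/mol above that of the amino member. As to the size of that gap, the blind forecast of 6.0 kcal/mol for the gap by which the amino member would lie below the other, both barriers taken in electronic energy above the complex of the two partners at ωB97M-V/def2-TZVP//B3LYP-D3(BJ)/def2-SVP in the gas phase, came out 6.5 kcal/mol too small.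

The two saddle points can now be set side by side; in each the reacting atoms form a ring of four atoms. The bond that involves the unsubstituted alkyne carbon comes up at once: C4-C3 at the transition state of the hydroxy member, 1.91 Å, is longer than that bond at the transition state of the amino member, 1.65 Å. The other new bond ends on the carbon that carries the varied group, and here O6-C5 at the transition state of the hydroxy member, 2.07 Å, is shorter than that bond at the transition state of the amino member, 2.33 Å.

Distances say only part of how far a bond has come; by bond order is meant the Wiberg bond order in the IAO basis, at B3LYP-D3(BJ)/def2-SVP. Within the hydroxy member's own saddle point, at the transition state of the hydroxy member, C4-C3 is further along than O6-C5. Likewise, at the transition state of the amino member, O6-C5 is less advanced than C4-C3. How evenly the two bonds change is expressed by one index: the synchronicity at the transition state of the amino member, 0.19, is smaller than that at the transition state of the hydroxy member, 0.55. Averaged over both bonds, the mean share of their change in bond order that the two forming bonds have made at the transition state of the hydroxy member, 32%, is smaller than that at the transition state of the amino member, 40%, and the transition state is early in both members.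

Where the step ends is the remaining item: the reaction energy in electronic energy between the minima at the two ends of the path at ωB97M-V/def2-TZVP//B3LYP-D3(BJ)/def2-SVP in the gas phase for the hydroxy member, -23.7 kcal/mol, is lower than that for the amino member, -21.9 kcal/mol. And the bond lengths at the transition state?

In this pair the lower barrier in electronic energy above the complex of the two partners at ωB97M-V/def2-TZVP//B3LYP-D3(BJ)/def2-SVP in the gas phase goes with the shorter C4-C3 distance at the transition state.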